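What do the drawn structures say before any energy is named? In `FC(F)(F)c1ccc([N:6]=[N+:5]=[N-:9])cc1` the azide hangs by N6 on a benzene ring whose opposite position carries a trifluoromethyl group; N5 is the middle nitrogen with the formal positive charge, and N9 is the terminal one with the formal negative charge. In `CO[C:1]#[C:3]C` the triple bond joins C1, which bears a methoxy group, and C3, which bears a methyl group. The product `CO[c:1]1[n:6](-c2ccc(C(F)(F)F)cc2)[n:5][n:9][c:3]1C` is a five-membered ring, with the aryl group on N6 next to the methoxy-bearing C1, and the methyl-bearing C3 next to N9.

Which bonds have to change for that? N6-C1 forms and N9-C3 forms. The whole step is `FC(F)(F)c1ccc([N:6]=[N+:5]=[N-:9])cc1.CO[C:1]#[C:3]C>>CO[c:1]1[n:6](-c2ccc(C(F)(F)F)cc2)[n:5][n:9][c:3]1C`. At the saddle point the reacting atoms form a ring of five atoms.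

What has to be fixed before a barrier can be named at all? The convention: energies are given in electronic energy at B3LYP-D3(BJ)/def2-SVP in the gas phase, unless something else is named, and a barrier is counted from the complex of the two partners. The saddle point and the minima on both sides were optimised at B3LYP-D3(BJ)/def2-SVP, and each further level is a single point on those structures.

How far does the barrier of this step depend on the level named beside it? Which way does each change of level go, and by how much? Take the change that only leaves out the dispersion term in the name of the level: in electronic energy in the gas phase, the change from B3LYP-D3(BJ)/def2-SVP to B3LYP/def2-SVP//B3LYP-D3(BJ)/def2-SVP moves the barrier, counted from the complex of the two partners, by 0.9 kcal/mol, which counts as about the same. Take next the change that keeps that term and exchanges the basis set: in electronic energy in the gas phase, the change from B3LYP-D3(BJ)/def2-SVP to B3LYP-D3(BJ)/6-31G(d)//B3LYP-D3(BJ)/def2-SVP lowers the barrier, counted from the complex of the two partners, by 1.1 kcal/mol. With both changes made at once, in electronic energy in the gas phase, the change from B3LYP-D3(BJ)/def2-SVP to B3LYP/6-31G(d)//B3LYP-D3(BJ)/def2-SVP lowers the barrier, counted from the complex of the two partners, by 2.1 kcal/mol. What of the remaining two levels, whose names differ in their opening part as well? For one of them, in electronic energy in the gas phase, the change from B3LYP-D3(BJ)/def2-SVP to ωB97X-D/def2-SVP//B3LYP-D3(BJ)/def2-SVP raises the barrier, counted from the complex of the two partners, by 3.9 kcal/mol. For the other, in electronic energy in the gas phase, the change from B3LYP-D3(BJ)/def2-SVP to M06-2X/def2-TZVP//B3LYP-D3(BJ)/def2-SVP raises the barrier, counted from the complex of the two partners, by 6.7 kcal/mol.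

A shift is only a difference. What are the heights themselves? The starting value is a barrier of 20.7 kcal/mol in electronic energy above the complex of the two partners at B3LYP-D3(BJ)/def2-SVP in the gas phase. Going through the levels in the order just used, the single points give a barrier of 19.8 kcal/mol in electronic energy above the complex of the two partners at B3LYP/def2-SVP//B3LYP-D3(BJ)/def2-SVP in the gas phase. After it stands a barrier of 19.5 kcal/mol in electronic energy above the complex of the two partners at B3LYP-D3(BJ)/6-31G(d)//B3LYP-D3(BJ)/def2-SVP in the gas phase. Then comes a barrier of 18.6 kcal/mol in electronic energy above the complex of the two partners at B3LYP/6-31G(d)//B3LYP-D3(BJ)/def2-SVP in the gas phase. The fourth single point yields a barrier of 24.6 kcal/mol in electronic energy above the complex of the two partners at ωB97X-D/def2-SVP//B3LYP-D3(BJ)/def2-SVP in the gas phase. The list of heights closes with a barrier of 27.4 kcal/mol in electronic energy above the complex of the two partners at M06-2X/def2-TZVP//B3LYP-D3(BJ)/def2-SVP in the gas phase.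

And what lies between the two ends of the path? At the geometry's own level the answer is a -66.7 kcal/mol reaction energy in electronic energy between the minima at the two ends of the path at B3LYP-D3(BJ)/def2-SVP in the gas phase. The single points supply a -66.3 kcal/mol reaction energy in electronic energy between the minima at the two ends of the path at B3LYP/def2-SVP//B3LYP-D3(BJ)/def2-SVP in the gas phase. Beside it stands a -68.7 kcal/mol reaction energy in electronic energy between the minima at the two ends of the path at B3LYP-D3(BJ)/6-31G(d)//B3LYP-D3(BJ)/def2-SVP in the gas phase. The next entry is a -68.4 kcal/mol reaction energy in electronic energy between the minima at the two ends of the path at B3LYP/6-31G(d)//B3LYP-D3(BJ)/def2-SVP in the gas phase. For the fourth level the result is a -74.1 kcal/mol reaction energy in electronic energy between the minima at the two ends of the path at ωB97X-D/def2-SVP//B3LYP-D3(BJ)/def2-SVP in the gas phase. The remaining level has a -65.3 kcal/mol reaction energy in electronic energy between the minima at the two ends of the path at M06-2X/def2-TZVP//B3LYP-D3(BJ)/def2-SVP in the gas phase.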